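The forecaster thought of a five-membered ring closing in one pass on seeing `CC(C)/[CH:4]=[S+:9]/[O-:6].CC[C:3](C)=[CH2:2]>>CC[C@@:3]1(C)[C@H:4](C(C)C)[S:9][O:6][CH2:2]1`. The step drawn here, read from left to right, is a 1,3-dipolar cycloaddition of a sulfine (a thiocarbonyl oxide) to an alkene. Partner A is `CC(C)/[CH:4]=[S+:9]/[O-:6]`, which bears C4, O6 and S9, and partner B is `[CH2:2]=[C:3](C)CC`, which bears C2 and C3. Two bonds form, C4-C3 and O6-C2. In the product the ring holds C3, C4, S9, O6 and C2, with sulfur and oxygen still joined to each other. C4 carries the isopropyl group and one hydrogen. C3 carries a methyl and an ethyl group and becomes quaternary in the product. C2 is the terminal methylene, and O6 is the oxygen end of partner A. C4-S9 drops to a single bond, and C3-C2 drops to a single bond.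

The forecaster reasoned that the groups on C4 and C3 would make C4-C3 the longer and less advanced bond at the transition state. The forecaster expected a noticeably more developed O6-C2 bond between the small oxygen terminus and the terminal methylene. The forecaster judged the two partners poorly matched for want of any strong donor-acceptor pairing. The forecaster reasoned that the quaternary centre forming at C3 would add cost. The forecaster assumed that loss of the carbon-sulfur pi bond would be relatively cheap. The forecaster concluded that the barrier would come from the balance of these items. The forecaster pictured a transition state with the ring partly formed and the double bonds partly broken. The forecaster concluded that this point would lie centrally along the path.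

How far apart do the reacting atoms stand at the saddle point? The optimised structure has a C4-C3 distance of 2.26 Å at the transition state. The forecast of 2.35 Å for C4-C3 came out 0.09 Å too long, which counts as a hit. The product carries a C4-C3 distance of 1.56 Å at the product end of the path. For the other new bond, the optimised structure has an O6-C2 distance of 2.09 Å at the transition state. The forecast of 2.05 Å for O6-C2 came out 0.04 Å too short, which counts as a hit. The product carries an O6-C2 distance of 1.42 Å at the product end of the path.

Next comes the energy of this geometry. The level is ωB97M-V/def2-TZVP//B3LYP-D3(BJ)/def2-SVP in the gas phase and the energies are given in electronic energy, unless something else is named; a barrier is counted from the complex of the two partners. What does reaching the saddle-point shape cost each partner? The electronic distortion energy of partner A at B3LYP-D3(BJ)/def2-SVP in the gas phase, 14.2 kcal/mol, is larger than that of partner B, 11.2 kcal/mol. Opposite that cost stands an electronic interaction energy of -13.1 kcal/mol between the two distorted partners at the transition state at B3LYP-D3(BJ)/def2-SVP in the gas phase. In the frontier orbitals, the gap from the HOMO of partner B to the LUMO of partner A at B3LYP-D3(BJ)/def2-SVP, 4.8 eV, is smaller than the gap from the HOMO of partner A to the LUMO of partner B at B3LYP-D3(BJ)/def2-SVP, 7.1 eV. One measure of the climb is a barrier in electronic energy above the separated molecules at B3LYP-D3(BJ)/def2-SVP in the gas phase that comes to 12.4 kcal/mol. The climb from the complex is a barrier in electronic energy above the complex of the two partners at ωB97M-V/def2-TZVP//B3LYP-D3(BJ)/def2-SVP in the gas phase that comes to 26.9 kcal/mol. The blind forecast of 22.0 kcal/mol for the barrier in electronic energy above the complex of the two partners at ωB97M-V/def2-TZVP//B3LYP-D3(BJ)/def2-SVP in the gas phase came out 4.9 kcal/mol too low. Closing the ring carries a reaction energy in electronic energy between the minima at the two ends of the path at ωB97M-V/def2-TZVP//B3LYP-D3(BJ)/def2-SVP in the gas phase that comes to -25.7 kcal/mol.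

How far have the bonds come at the saddle point? Charges are IAO charges and bond orders are Wiberg bond orders in the IAO basis, at B3LYP-D3(BJ)/def2-SVP. The bond order of C4-C3 at the transition state, 0.37, and that of O6-C2, 0.37, are about the same. Among the bonds of the three-atom unit and the alkene, the calculation shows a C4-S9 bond order of 1.30 at the transition state, a C3-C2 bond order of 1.47 and an S9-O6 bond order of 1.12. The oxygen terminus goes from -0.80 e on O6 at the reactant end of the path to -0.69 e on O6 at the transition state. Its carbon partner goes from -0.33 e on C2 at the reactant end of the path to -0.19 e on C2 at the transition state. C4-C3 has made 38% of its change in bond order, and O6-C2 has made 37% of its change in bond order. At the transition state, C4-C3 and O6-C2 are about equally far along, with a synchronicity of 0.99 at the transition state. By these bond orders, the forecast that O6-C2 would be noticeably more developed than C4-C3 does not hold. Along the path the bonds change in one stage. The two forming bonds have made 38% of their change in bond order on average at the transition state. The blind forecast that the transition state would be central does not hold: this is an early transition state.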